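`[CH2:7]1[CH:2]([N:4](S(c2cccc3c2cccc3)(=O)=O)Cc2cc3C=CC(Oc3cc2)(C)C)[CH2:5][CH2:3][CH2:1][CH2:6]1`

This molecule carries three ring systems. A benzene ring is fused to an oxygen-containing ring with one carbon-carbon double bond, and the carbon beside that oxygen holds two methyl groups. A methylene group joins the benzene ring to N4. N4 also holds a sulfonyl group, which leads to a naphthalene, and it bonds directly to C2 of a saturated carbon ring. Here is the drawing: `[CH2:7]1[CH:2]([N:4](S(c2cccc3c2cccc3)(=O)=O)Cc2cc3C=CC(Oc3cc2)(C)C)[CH2:5][CH2:3][CH2:1][CH2:6]1`.

No bond forms or breaks: this is a cyclohexane ring passing out of its chair. The moving ring runs C2-C5-C3-C1-C6-C7, and C7 bonds back to C2. The source of both geometries and energies is a neural network potential, OrbMol v2. C2 is the one ring carbon with a substituent, while C5 and C7 flank it and C1 sits across the ring from it. N4 is the group riding on the moving part, with the sulfonyl group and the methylene arm both attached to it.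

The drawing leaves several questions open. Is N4 axial or equatorial on C2 in the starting chair? What shape does the ring reach when it leaves the chair? How deep is the puckering along the way? How much energy does the move cost in each direction?

The chair is the one in which N4 on C2 is equatorial. From the chair the ring passes to a boat-like form. The potential was fitted to ωB97M-V in def2-TZVPD. The ring's puckering amplitude moves from 0.58 Å through 0.58 Å at the saddle to 0.77 Å. Gas-phase electronic energy is meant, counted from the starting form. Passing from the chair over the saddle point takes a barrier of 11.2 kcal/mol. The path started from a single initial conformer. The second minimum sits 6.5 kcal/mol above the first. The boat-like form then faces a barrier of 4.7 kcal/mol for the way back. The inverted chair lies beyond this step and was not calculated.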